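Begin with what the forecaster had in view: the two structures, the bonds that change, the level and the medium. It had no number from the calculation, and every length and energy lay out of its sight.

The step as drawn is `CCO[C:6]1=[CH:5][CH:1]=[CH:2][C@@:9]1(C)[C:3](=O)OC>>CCO[C@:6]1([C:3](=O)OC)[CH:5]=[CH:1][CH:2]=[C:9]1C`.

The ring has five carbons. In the reactant C9 is the one ring carbon with four single bonds, and it carries a methyl group and the ester group, which is attached through C3. Its ring neighbour C6 carries the ethoxy group. C3-C9 breaks and C3-C6 forms, so the ester group ends up on the ethoxy-bearing carbon. The ring rearranges its double bonds as well: C9-C2 and C5-C1 rise to double bonds, while C6-C5 and C1-C2 drop to single bonds.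

The step drawn here, read from left to right, is a [1,5]-sigmatropic shift of an acyl group around a cyclopentadiene ring.

So much the drawing tells. What does it leave open? It leaves open the height of the barrier, the two distances from C3 at the saddle point, and the look of the transition state.

The forecaster reasoned that a migrating carbon bearing a carbonyl would move more readily than a saturated one. It expected a barrier below what a methyl shift would need. The forecaster argued that the ethoxy group on C6 would welcome an electrophilic C3 and would lower the barrier a little, but the premise is probably mistaken, since that donor makes C5 and C2 the nucleophilic carbons rather than C6. The forecaster judged that the conjugation given up at the ethoxy carbon and the conjugation won at the methyl carbon would roughly cancel. It pictured C3 bridging C6 and C9. It expected the forming bond to be slightly longer than the breaking one. The forecaster concluded that the transition state would be central.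

Each of those claims needs a number of its own. What has to be settled at the outset is whether the path pauses anywhere on the way. The path has a single stage, with a single imaginary frequency of 589i cm-1 at its saddle point.

How far, then, does C3 stand from each ring carbon? The bond that is to break begins with C3-C9 at 1.53 Å at the reactant end of the path. The optimised saddle point has C3-C9 at 1.96 Å at the transition state. The forecast of 2.12 Å for C3-C9 is 0.16 Å longer than the calculated value.

The bond that is to form has its final value in the product, C3-C6 at 1.55 Å at the product end of the path. Its value at the saddle point is C3-C6 at 1.92 Å at the transition state. The forecast of 2.18 Å for C3-C6 is 0.26 Å longer than the calculated value. Set side by side, C3-C9 at the transition state, 1.96 Å, is longer than C3-C6, 1.92 Å.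

Lengths alone leave a question open: how far have the bonds come? A measure is needed for that. By bond order is meant the Wiberg bond order in the IAO basis, by charge the IAO charge, at B3LYP-D3(BJ)/def2-SVP. The calculation assigns a bond order of 0.41 for C3-C6 at the transition state and a bond order of 0.38 for C3-C9. The ring takes part too, with a bond order of 1.35 for C9-C2 and a bond order of 1.45 for C5-C1. The two ring bonds drawn double in the reactant show a bond order of 1.26 for C6-C5 and a bond order of 1.41 for C1-C2.

Turned into progress, C3-C6 has made 46% of its change in bond order, and C3-C9 has made 59% of its change in bond order. The two forming and breaking bonds have made 53% of their change in bond order on average, with a synchronicity of 0.87 at the transition state. What of the motion across the saddle point? C3-C6 makes up 49% of the stretching of the two forming and breaking bonds in the imaginary mode, and C3-C9 makes up 51% of the stretching of the two forming and breaking bonds in the imaginary mode. The blind forecast that the transition state would be central holds: this is a central transition state.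

That leaves the energy, and energy needs a convention. Energies are given in electronic energy at ωB97M-V/def2-TZVP//B3LYP-D3(BJ)/def2-SVP in the gas phase, unless something else is named, and a barrier is counted from the minimum at the reactant end of the path. Does a surrounding medium matter for the climb? Going from the gas phase to the SMD (solvation model based on density) continuum model of acetonitrile at B3LYP-D3(BJ)/def2-SVP, in electronic energy, moves the barrier, counted from the reactant at its lowest located minimum, by 0.0 kcal/mol, which counts as about the same. At the other end of the two media, going from the gas phase to the SMD (solvation model based on density) continuum model of toluene at B3LYP-D3(BJ)/def2-SVP, in electronic energy, moves the barrier, counted from the reactant at its lowest located minimum, by 0.1 kcal/mol, which counts as about the same.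

And how high is the barrier, and how much does the answer depend on the method? With the saddle point and the minima on both sides kept as optimised at B3LYP-D3(BJ)/def2-SVP, the barrier in electronic energy above the minimum at the reactant end of the path in the gas phase comes to 33.7 kcal/mol at B3LYP-D3(BJ)/def2-SVP, 34.3 kcal/mol at B3LYP/6-31G(d), 34.3 kcal/mol at M06-2X/def2-TZVP, 33.4 kcal/mol at PBE0-D3(BJ)/def2-TZVP and 36.1 kcal/mol at ωB97M-V/def2-TZVP. The blind forecast of 28.0 kcal/mol for the barrier in electronic energy above the minimum at the reactant end of the path at ωB97M-V/def2-TZVP//B3LYP-D3(BJ)/def2-SVP in the gas phase lies 8.1 kcal/mol under the calculated value.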